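`COc1cccc(/[C:4]([CH3:3])=[CH:2]/[CH:9]=[O:1])c1>>COc1cccc([C:4](=[CH2:3])/[CH:2]=[CH:9]\[OH:1])c1`

`CC/[C:4]([CH3:3])=[CH:2]/[CH:9]=[O:1]>>CC[C:4](=[CH2:3])/[CH:2]=[CH:9]\[OH:1]`

Read from left to right, both reactions drawn here are of one class: each is a [1,5] sigmatropic shift of hydrogen from a methyl group, cis to the carbonyl group, to the oxygen of an enone or enal, giving a dienol.

What stays the same in both: a reacting chain of five heavy atoms, C3, C4, C2, C9 and O1, plus H3. C3 is a methyl carbon on C4, C4 is double-bonded to C2, C2 is singly bonded to C9, and C9 is the aldehyde carbon, double-bonded to O1. Each reactant is an enal with two carbon substituents on C4: that methyl group and one other. The H3-C3 bond breaks and the H3-O1 bond forms. Along the chain, C3-C4 rises to a double bond, C4-C2 drops to a single bond, C2-C9 rises to a double bond, and C9-O1 drops to a single bond. The one group that differs is the other substituent on C4: a 3-methoxyphenyl ring in the 3-methoxyphenyl member, an ethyl group in the ethyl member. It sits directly on a reacting atom, C4, which carries two of the bonds that change order, and its own bond to C4 is drawn single on both sides. The methoxy group of the ring is further off, at the meta position. Both products are dienols: C3 is now a terminal methylene carbon, O1 carries the former H3, and the group stays on C4.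

At 1.0 kcal/mol or less a gap counts as too close to call; a barrier means, for both members, the height above the reactant at its lowest located minimum; the barriers are told in electronic energy, in the gas phase; the energies at both levels rest on the geometries optimised at B3LYP-D3(BJ)/def2-SVP.

The 3-methoxyphenyl member comes to a barrier of 26.5 kcal/mol at B3LYP-D3(BJ)/def2-SVP, the ethyl member to one of 27.8 kcal/mol; the gap is 1.3 kcal/mol, and the lower barrier is the 3-methoxyphenyl member's.

At B3LYP-D3(BJ)/def2-TZVP the barrier is 27.2 kcal/mol for the 3-methoxyphenyl member and 28.5 kcal/mol for the ethyl member, a gap of 1.3 kcal/mol with the 3-methoxyphenyl member as the lower.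

From B3LYP-D3(BJ)/def2-SVP to B3LYP-D3(BJ)/def2-TZVP the 3-methoxyphenyl member's barrier moves by +0.7 kcal/mol and the ethyl member's by +0.7 kcal/mol: taken as the ethyl member's barrier less the 3-methoxyphenyl member's, the gap is +1.3 kcal/mol before the change and after, no move to the tenth.

For the 75 pairs counted in this class, which 67 reactions make up, 1.0 kcal/mol is the median size of a barrier's move and 0.2 kcal/mol that of a gap's; eight of ten gaps move by 0.4 kcal/mol or less; counted over the 28 pairs whose gap is called at B3LYP-D3(BJ)/def2-SVP: the same order at B3LYP-D3(BJ)/def2-TZVP in 26, the other order in none, too close to call in 2; this pair is one of those counted.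

Where a further pair of the class comes in, what the gap is at B3LYP-D3(BJ)/def2-SVP serves as the estimate at B3LYP-D3(BJ)/def2-TZVP, and 0.4 kcal/mol is what eight of ten keep within; against a gap's 0.2 kcal/mol, a barrier's own median move is 1.0 kcal/mol: twice as much or more; none of these numbers says how accurate either level is.

The gap of this pair moves by 0.0 kcal/mol, which lies within the 0.4 kcal/mol of eight in ten; and the order stands: the lower barrier is the 3-methoxyphenyl member's at B3LYP-D3(BJ)/def2-SVP and at B3LYP-D3(BJ)/def2-TZVP.

How often such an estimate holds was counted on some computed cases of the class; for further cases it may hold less often.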